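Student: Looking at `[CH:3]#[N+:1][O-:7].COC[C:4](C(=O)OC)=[CH2:8]>>COC[C@:4]1(C(=O)OC)[CH:3]=[N:1][O:7][CH2:8]1`, which bonds have to be made and broken, and what is each molecule in this step?

Tutor: C3-C4 and O7-C8 are the two bonds that have to be made, C3-N1 drops to a double bond, and C4-C8 drops to a single bond. As drawn, from left to right, this step is a 1,3-dipolar cycloaddition of a nitrile oxide to an alkene.

Take the left side. The nitrile oxide `[CH:3]#[N+:1][O-:7]` is a chain of three heavy atoms, C3, N1 and O7, with one hydrogen on C3 as its sole substituent, a formal positive charge on N1 and a formal negative charge on O7. Its partner `[CH2:8]=[C:4](COC)C(=O)OC` is an alkene with a methylene end, C8, which carries two hydrogens, and an inner carbon, C4, which bears a methyl ester group and a methoxymethyl group.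

The right side is a single molecule, `COC[C@:4]1(C(=O)OC)[CH:3]=[N:1][O:7][CH2:8]1`. It contains a five-membered ring made of C3, N1, O7, C8 and C4, with one nitrogen and one oxygen among the ring atoms, and it has no formal charges. The ester group and the methoxymethyl group stand outside the ring on C4, which carries no hydrogen on either side. In the product, C4 is a stereocentre, and the drawing gives it with one defined configuration.

Both reaction energies are differences between the separate, relaxed molecules of the two sides, product side less reactant side; in this class two molecules become one; geometries, harmonic frequencies and energies are all computed at B3LYP-D3(BJ)/def2-SVP in the gas phase. This step has an electronic reaction energy of -40.1 kcal/mol; with zero-point energy it stands at -35.1 kcal/mol: a correction of +5.0 kcal/mol. Every vibration keeps some energy even at absolute zero, its zero-point energy; one molecule made from two has more vibrations than the two had together. Class aside, over 22,029 computed steps in which two molecules become one, none larger than 28 non-hydrogen atoms, the median correction is +4.5 kcal/mol, four in five from +3.4 kcal/mol to +5.6 kcal/mol; where no class is known, add 4.5 kcal/mol to the electronic reaction energy and keep a margin of 1.1 kcal/mol. That margin comes from the classes counted, most of them cycloadditions, and holds less often outside them. Among 1,539 counted steps of this class the median correction is +3.8 kcal/mol; +3.0 kcal/mol to +4.6 kcal/mol holds four in five; this step lies over that range. The class's rule gives a further step's reaction energy with zero-point energy as its electronic reaction energy plus 3.8 kcal/mol, give or take 0.8 kcal/mol, as far as that range reaches from the median; such a margin covers the correction alone and says nothing of how accurate either reaction energy is. The coarser rule, worked on this step, gives -35.6 kcal/mol where the calculation has -35.1 kcal/mol: 0.5 kcal/mol apart, inside the coarser rule's margin of 1.1 kcal/mol. The class's rule on this step: -40.1 kcal/mol plus 3.8 kcal/mol gives -36.3 kcal/mol, 1.2 kcal/mol from the computed -35.1 kcal/mol, outside the class's margin of 0.8 kcal/mol; here the coarser rule comes nearer.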